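What the forecaster could see was the drawn step, the bonds that change in it and the question put to it; what it could not see was any number from the calculation. The step is drawn as `c1(ncc(cn1)-c1nc2cc[c:1]([O:7][CH2:10][CH:3]=[CH2:4])[cH:8][c:9]2s1)NC>>n1c(s[c:9]2c1C=C[C:1]([C@H:8]2[CH2:4][CH:3]=[CH2:10])=[O:7])-c1cnc(nc1)NC`. The change drawn is a Claisen rearrangement of an allyl aryl ether. In the reactant the allyl group is joined through C10 to O7, and O7 sits on C1 of a benzene ring fused to a thiazole ring. The thiazole ring carries a pyrimidine ring with a methylamino group. In the product C4-C8 is a new bond and C10-O7 is lost. There C8 carries the allyl group through C4, O7 is a carbonyl oxygen on C1, and C3-C10 rises to a double bond. C4-C3 becomes a single bond, as do C1-C8 and C9-C8.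

From these structures the forecaster reasoned that the ring bearing O7 would give up its benzene character in the keto form. It reasoned that no charge or catalyst would help in the gas phase. The forecaster argued that the thiazole ring would stay intact and conjugated with the new enone. It concluded that the change should cost a little less than in a plain phenyl ether. The forecaster judged that the distant pyrimidine group would have a mild effect. It expected a barrier slightly below that of the parent ether. For the transition state the forecaster expected C10-O7 to be well stretched because that bond should be weak and its cleavage should run ahead. It expected the forming bond C4-C8 to be the longer of the two because bonding to a ring carbon should come harder and the step should not be strongly exothermic.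

The origin of energies and coordinates is a neural network potential named OrbMol v2. Numbers mean gas-phase electronic energy, counted from the starting minimum. The step comes out with a barrier of 34.9 kcal/mol. The blind forecast of 35.0 kcal/mol for the barrier lies 0.1 kcal/mol over the calculated value. Next comes a reaction energy that comes to 3.7 kcal/mol between the minima at either end. A single starting conformer stands behind the barrier.

The bonds around the ring and the allyl fragment come into view at the saddle point. GFN2-xTB provided the bond orders, of Wiberg's kind. Around C8 and C1 the computed structure has a C1-C8 bond order of 1.20 in the transition state and a C9-C8 bond order of 1.24, with an O7-C1 bond order of 1.42. In the allyl fragment the same structure has a C3-C10 bond order of 1.46 and a C4-C3 bond order of 1.47.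

The breaking bond comes next, with a C10-O7 bond order of 0.35. In length this bond shows C10-O7 at 1.43 Å at the reactant end of the path and a C10-O7 distance of 2.02 Å in the transition structure. The guess of 2.15 Å for C10-O7 is 0.13 Å longer than the calculated value. The new bond shows a C4-C8 bond order of 0.35. Its length appears as a C4-C8 distance of 1.56 Å at the product end and a C4-C8 distance of 2.16 Å at the saddle point. The guess of 2.30 Å for C4-C8 is 0.14 Å longer than the calculated value. The potential approximates ωB97M-V in def2-TZVPD. The energy of the saddle point was lowered by three tenths of a kcal/mol, a correction fitted to DFT on steps of this kind.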